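The bonds to be made and broken stand in the labelled reaction `[H]/[N:4]=[CH:3]/C.[H]/N=[C:7](\C)[NH2:8]>>[H]/N=[C:7](\C)[NH:4][C@H:3](C)[NH2:8]`. Its class: steps of two public data sets, computed anew, in which bonds between the same elements form, break and change their order in the same pattern. One reactant is ethanimine: N4 carries one hydrogen and is double-bonded to C3, and C3 carries one hydrogen and a methyl group. The other reactant is acetamidine: C7 carries a methyl group, a single bond to the amino nitrogen N8, and a double bond to an unlabelled nitrogen that bears one hydrogen. Both molecules are neutral and open-chain, and neither holds a ring as drawn. N8-C3 forms, so the amino group, with its two hydrogens, ends on the imine carbon. C7-N8 breaks. C7-N4 forms, and C3-N4 drops to a single bond. The double bond from C7 to the unlabelled nitrogen stands in the reactant and in the product alike, and the hydrogen on that nitrogen stays in place. Each methyl group stays on its carbon, and no hydrogen changes its atom. At the saddle point the four reacting atoms N8, C3, N4 and C7 form a ring of four atoms. Two molecules become one open-chain product, in which N4 links C3 and C7 and also bears its hydrogen. C3 now bears N4, N8, its hydrogen and the methyl group: four different groups, drawn with one defined configuration, a stereocentre that neither reactant has. Gas phase, electronic energies, barriers from the separated molecules; the geometries come from B3LYP-D3(BJ)/def2-SVP. 0.0 kcal/mol: by so much this step's barrier moves from M06-2X/def2-TZVP, 51.8 kcal/mol, to ωB97M-V/def2-TZVP, 51.8 kcal/mol. Over 106 steps of the class, computed alike, that change has a median of -0.8 kcal/mol; its middle eight tenths run from -1.7 kcal/mol to 0.0 kcal/mol: this step lies at the upper edge of that span. In eight of ten or more of these steps the class's median, added to the barrier at M06-2X/def2-TZVP, gave the barrier at ωB97M-V/def2-TZVP to within 0.9 kcal/mol: on a next step of the class computed alike allow for that much. For this step the sum is 51.0 kcal/mol and the barrier at ωB97M-V/def2-TZVP 51.8 kcal/mol: 0.8 kcal/mol apart, within the allowance; with nothing added the two barriers lie 0.0 kcal/mol apart; this step is itself among the 106 steps counted.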